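On the left side of `COC(=O)C[C:6](=O)[O:9]/[CH:1]=[N:4]/C>>COC(=O)C[C:6](=O)[N:4](C)[CH:1]=[O:9]`, C1 carries one hydrogen, N4 carries a methyl group, and C6 carries a methylene group that links it to a methyl ester. As drawn, from left to right, this step is a Mumm rearrangement. The reactant is an open-chain molecule in which O9 joins two carbons. One is C6, a carbonyl carbon with its own doubly bonded oxygen. The other is C1, which is joined to N4 by a double bond. The product is an open-chain isomer, an imide in which N4 is the branching point. N4 is bonded to its methyl group, to C1 and to C6, with two carbonyl carbons on one nitrogen. C6 is now an amide-type carbonyl carbon, and C1 is a formyl carbon, doubly bonded to O9. The new bond is N4-C6, and the bond that is gone is O9-C6. C6, with its carbonyl oxygen and its methylene group, passes from O9 to N4. C1-O9 rises to a double bond, and C1-N4 drops to a single bond. The left side has two carbonyl groups, the ester and the one at C6. The right side has three, the new one being at C1. By reaction energy is meant the difference between the reactant and the product, each at its lowest located minimum; both levels are run on one set of geometries, from B3LYP-D3(BJ)/def2-SVP; the energies are electronic, in the gas phase. This step's reaction energy is -20.3 kcal/mol at B3LYP-D3(BJ)/def2-SVP and -17.6 kcal/mol at ωB97M-V/def2-TZVP; the shift is +2.7 kcal/mol. Over 147 counted steps of this class, the median shift is +2.3 kcal/mol, with eight of ten between +1.5 kcal/mol and +3.1 kcal/mol; among those counted, this step lies inside that span. For a further step of this class, add 2.3 kcal/mol to the value at B3LYP-D3(BJ)/def2-SVP, and the result estimates that step's reaction energy at ωB97M-V/def2-TZVP, give or take 0.8 kcal/mol, as far as that span reaches from the median; the margin is on the shift between the two levels alone, not on how accurate either level is. On this step: -20.3 kcal/mol plus 2.3 kcal/mol gives -18.0 kcal/mol; the calculation at ωB97M-V/def2-TZVP has -17.6 kcal/mol; the two values lie 0.4 kcal/mol apart, inside the margin.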